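At the reactant end of the path nothing has started to change, and the two molecules are still those on the left of this arrow: `CC[N+:8](=[CH2:7])[O-:5].NC(=O)[CH:2]=[CH2:4]>>CC[N:8]1[CH2:7][CH2:4][C@H:2](C(N)=O)[O:5]1`.

The step drawn here, read from left to right, is a 1,3-dipolar cycloaddition of a nitrone to an alkene.

What is the nitrone? It is `[CH2:7]=[N+:8]([O-:5])CC`, and its three reacting atoms run C7, N8, O5. C7 is a methylene end, joined to N8 by a double bond. N8 bears the formal positive charge and carries an ethyl group. O5 bears the formal negative charge and is joined to N8 by a single bond.

What is the alkene? It is `[CH2:4]=[CH:2]C(N)=O`, and its double bond joins C2 to C4. C4 is a methylene end with nothing on it beyond its two hydrogens. C2 carries one hydrogen and a primary amide group, whose carbonyl carbon is bonded straight to C2. The substituent of this partner therefore stands on one alkene carbon alone.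

Which atoms meet? The methylene end of the nitrone meets the methylene end of the alkene: C7-C4 forms. The oxygen of the nitrone meets the carbon that bears the amide group: O5-C2 forms. These are the two new bonds of the step.

What becomes of the double bonds? C7-N8 drops to a single bond, and C4-C2 drops to a single bond. No bond breaks outright, and every atom of both partners stays in the product. N8 and O5 remain bonded to each other, by a single bond in both drawings.

What stands at the other end? The product is `CC[N:8]1[CH2:7][CH2:4][C@H:2](C(N)=O)[O:5]1`, a ring of five atoms that runs N8, C7, C4, C2, O5 and back to N8. The formal charges are gone. N8 keeps its ethyl group, C7 and C4 are now neighbouring methylene groups, and O5 stands between N8 and C2. C2 keeps its amide group and is now a stereocentre, drawn with one configuration.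

What of the point between the two ends? At the saddle point the reacting atoms form a ring of five atoms, and the shape there is exo, with the amide's carbonyl group s-cis to the reacting C4-C2 double bond.

A bond's progress is the share made of its change in Wiberg bond order from end to end of the path; the energies, electronic, in the gas phase, at B3LYP-D3(BJ)/def2-SVP, count from the complex of the two partners. 10.2 kcal/mol is the barrier, -25.4 kcal/mol the reaction energy. The saddle point in numbers: C7-C4 2.06 Å (bond order 0.46) and O5-C2 2.25 Å (bond order 0.29).

On the mean the two forming bonds have come 37% of their way at the saddle point; the 415 steps of its class computed alike show a median of 39%, eight of ten between 30% and 42%: this step lies inside that span. These steps split at their median reaction energy, -20.9 kcal/mol: the more downhill half has its saddle points at a median of 37%, the other half at 41%: in this class the bonds have come less far at the saddle points of the more downhill steps; this step is of the more downhill half. Three classes computed alike, in the order of their median reaction energies, each with that median and with the median of how far the bonds have come at its saddle points: a 1,3-dipolar cycloaddition of a nitrile oxide to an alkene, 1,461 steps: -34.6 kcal/mol, 26%; this step's class, 415 steps: -20.9 kcal/mol, 39%; a retro-Diels-Alder loss of an alkyne from a 7-oxanorbornadiene to a furan, 90 steps: +11.2 kcal/mol, 60%. A next step of this step's class has 9 points to allow for around the class's median: eight of ten or more of its steps keep within that; less far the more downhill that next step is. At the more reliable ωB97M-V/def2-TZVP the median reaction energy for the 1,3-dipolar cycloaddition of a nitrile oxide to an alkene would be about -45 kcal/mol in place of -34.6 kcal/mol.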